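Let us put the two structures on the board, `[H]/[N:7]=[N:2]\[C:1](C)=[C:6](O)[OH:5]` on the left and `C/[C:1](=[N:2]/[NH2:7])[C:6](=[O:5])O` on the right, and begin where the forecaster began. The forecaster thought of this step as an internal shift of one hydrogen. H5 sits on the hydroxyl oxygen O5 at the start and on the terminal nitrogen N7 at the end. Reading round the board, H5, O5, C6, C1, N2 and N7 close a ring of six atoms. The drawn bonds shuffle accordingly: N7-H5 forms, O5-H5 breaks, C6-O5 rises to a double bond, C6-C1 drops to a single bond, C1-N2 rises to a double bond, N2-N7 drops to a single bond.

How high did the forecaster set the climb? The forecaster reasoned that a shift through a ring of six would be easier than one through a ring of four. It reasoned further that the price should depend on whether the lone pair of N7 is aimed at the hydroxyl group. The forecaster judged from the drawn stereochemistry that this lone pair would be turned away from H5. It expected H5 to travel across the pi system, and it expected that route to cost more than a shift within the plane. The forecaster thought the formation of a carbonyl group and a conjugated hydrazone would pull the reaction forward. It expected a barrier above that of an assisted shift but below that of a shift between carbon atoms.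

And the geometry at the top? The forecaster expected the hydrogen to sit roughly midway between its two partners. It reasoned that the forming bond to nitrogen should be the longer of the two, since bonds from nitrogen to hydrogen would be longer by nature and the product side should be stabilized. It guessed a central transition state.

Now we turn to the calculation, geometry before energy. It places the saddle point at 1.40 Å for N7-H5 and 1.17 Å for O5-H5 at the transition state. For reference, the calculation gives an O5-H5 distance of 0.97 Å at the reactant end of the path and an N7-H5 distance of 1.02 Å at the product end of the path. Before we ask how far each bond has come, a word on terms: by bond order is meant the Wiberg bond order in the IAO basis, by charge the IAO charge, at B3LYP-D3(BJ)/def2-SVP. With that settled, N7-H5 has covered 41% of the way to its product bond order at the transition state, and O5-H5 has covered 43% of the way to its product bond order. As for the course of the reaction, the path runs in one stage.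

Next the energies, and their convention: the level is ωB97M-V/def2-TZVP//B3LYP-D3(BJ)/def2-SVP in the gas phase and the energies are given in electronic energy, unless something else is named; a barrier is counted from the minimum at the reactant end of the path. For the climb the calculation gives a barrier of 14.9 kcal/mol in electronic energy above the minimum at the reactant end of the path at ωB97M-V/def2-TZVP//B3LYP-D3(BJ)/def2-SVP in the gas phase. For the whole step it gives a reaction energy of -40.9 kcal/mol in electronic energy between the minima at the two ends of the path at ωB97M-V/def2-TZVP//B3LYP-D3(BJ)/def2-SVP in the gas phase.

We go through the guesses one by one. On the height: the blind forecast of 28.0 kcal/mol for the barrier in electronic energy above the minimum at the reactant end of the path at ωB97M-V/def2-TZVP//B3LYP-D3(BJ)/def2-SVP in the gas phase came out 13.1 kcal/mol too high. On the new bond to nitrogen: the blind forecast of 1.35 Å for N7-H5 at the transition state came out 0.05 Å too short, which counts as a hit. On the bond to oxygen: the forecast of 1.25 Å for O5-H5 came out 0.08 Å too long, which counts as a hit. On the place of the saddle point along the path: the blind forecast that the transition state would be central holds: the saddle point is central.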